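Notes to self on this one. Start at the reacting atoms of `COC(=O)[c:2]1nc[cH:9][n:3][n:7]1`: C2 carries the methyl ester group and sits between N7 and the unlabelled ring nitrogen, while C9 carries a hydrogen and has N3 as a ring neighbour. In `c1cncc([C:1]#[CH:6])c1`, C1 carries a pyridine ring, attached at the ring carbon meta to that ring's nitrogen, and C6 is the alkyne end with its hydrogen. The step as drawn: `COC(=O)[c:2]1nc[cH:9][n:3][n:7]1.c1cncc([C:1]#[CH:6])c1>>COC(=O)[c:2]1nc[cH:9][c:1](-c2cccnc2)[cH:6]1.[N:3]#[N:7]`.

As drawn, from left to right, this step is a Diels-Alder reaction of a triazine or pyridazine with an alkyne in which dinitrogen leaves in the same kinetic step. From the saddle point the path followed at this level leads down to the aromatic ring and dinitrogen and passes the bicyclic adduct's geometry without stopping at a minimum.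

Now the bonds. The six-membered triazine ring has C2 and C9 opposite each other. On one side N7 and N3 link them, and on the other side the unlabelled nitrogen and an unlabelled ring carbon with its hydrogen. The two alkyne carbons attach across this ring: C2-C6 forms as a new bond, and C9-C1 forms as a new bond. C2-N7 breaks, and N3-C9 breaks. N3 and N7 leave the ring as dinitrogen, with N7-N3 as its triple bond. C6-C1, the triple bond of the alkyne, ends up as a bond of the new ring. That new ring is a pyridine ring in which C2 bears the ester group, C6 and C9 each bear a hydrogen, and C1 bears the second pyridine ring.

The two barriers told here count from the separated molecules; in this class two molecules meet at the saddle point; all at B3LYP-D3(BJ)/def2-SVP in the gas phase, the geometries and harmonic frequencies too. Vibrations keep half a quantum each even at absolute zero: the zero-point energy; its change on the way to the saddle point goes into the barrier. The electronic barrier of this step, 17.8 kcal/mol, becomes 18.2 kcal/mol with zero-point energy: the correction amounts to +0.4 kcal/mol. Over 40 counted steps of the class: a median correction of +0.7 kcal/mol, +0.4 kcal/mol to +1.1 kcal/mol for four in five; this step's correction lies at the lower end of that range. A margin of 0.4 kcal/mol around the electronic barrier plus 0.7 kcal/mol took in at least four in five of these steps: keep it for a further step. Tried on this step: 17.8 kcal/mol and 0.7 kcal/mol add up to 18.5 kcal/mol; the calculation gives 18.2 kcal/mol: 0.3 kcal/mol off, inside the margin.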